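How high is the barrier that holds this ring in its chair? The drawing answers first with the atoms involved. `[CH3:4][C@H:9]1[CH2:2][N:3](C(C=C)=O)[CH2:1][CH2:8][N:6]1[c:5]1c2cnc(c(F)c2n(c([n:7]1)=O)-c1c(nccc1C)C(C)C)-c1c(O)cccc1F` The moving part is the ring C1-C8-N6-C9-C2-N3, in which N3 carries the acryloyl group, N6 is bonded to C5 of the fused heteroaromatic system, and C9 carries methyl C4. The step is a piperazine ring moving out of its chair. A forecast made from the drawing alone precedes the calculation. The origin of energies and geometries is OrbMol v2, a neural network potential.

The forecaster began with the ring nitrogens, judging N3 and N6 both close to flat, as N3 shared its lone pair with the acryloyl carbonyl and N6 shared its own with the electron-poor fused ring. An equatorial methyl on C9 was expected to clash with the heteroaryl edge at N6, and the forecaster therefore took the chair with axial C4 to be the true low-energy form. Most of the barrier was assigned to eclipsing around C1-C8 and C9-C2 on leaving the chair. Flat nitrogens offered less torsional stiffness than tetrahedral centres, which pointed to a barrier slightly below that of plain cyclohexane, although conjugation at N3 and N6 was thought to resist the necessary twisting and to cancel part of that saving. In the twist-boat, C4 was pictured as staying pseudo-axial, with perhaps a mild contact to hydrogens on C1 or C2, while the heteroaryl conjugation survived and the amide at N3 stayed unaffected. The pyridine, fluorophenol and carbonyl groups were treated as spectators. The twist-boat was accordingly placed moderately above the chair, a little under the corresponding gap in cyclohexane.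

The calculation then followed the ring along this path. The two minima are a chair and a twist-boat. The potential imitates ωB97M-V/def2-TZVPD. In the chair, C4 on C9 is axial. A chair with an axial group need not be the lower of the ring's two chairs. The ring's puckering amplitude is 0.56 Å in the chair, 0.56 Å at the top and 0.73 Å in the twist-boat. The tilt about N6-C5, counted from flat, is about 35° at the top. Values are gas-phase electronic energy, measured from the first minimum. The step demands a climb of 9.0 kcal/mol to the saddle point. The path was followed from a single initial conformer. The guess for the barrier, 10.0 kcal/mol, was 1.0 kcal/mol too high. Counted from the start, the final form is 2.5 kcal/mol higher. The guess for the end minus the start, 5.0 kcal/mol, turned out 2.5 kcal/mol too high. The twist-boat faces a return barrier of 6.5 kcal/mol. Other ways out of this chair, and the other chair, were not computed.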